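At the reactant end of the path there are two separate molecules, with no bond yet between them. The reaction as drawn joins them: `CCC/[C:3](C)=[S+:8]/[O-:6].CS[C:2]#[C:5]C>>CCC[C@@:3]1(C)[S:8][O:6][C:5](C)=[C:2]1SC`. As drawn, from left to right, this step is a 1,3-dipolar cycloaddition of a sulfine (a thiocarbonyl oxide) to an alkyne. This sulfine has two forms, and this step starts from the one with the larger group on carbon across from the oxygen; its barrier and reaction energy count from that form alone.

In the sulfine, C3 carries a propyl group and a methyl group and is doubly bonded to S8. S8 bears the positive formal charge and is singly bonded to O6, which bears the negative formal charge. The three atoms form a chain whose two ends are C3 and O6. In the alkyne, C2 and C5 are joined by a triple bond. C2 carries a methylthio group, and C5 carries a methyl group.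

Two bonds form. C3-C2 joins the carbon end of the chain to the alkyne carbon bearing the methylthio group, and O6-C5 joins the oxygen end to the alkyne carbon bearing the methyl group. In the drawn product these new bonds close a ring of five atoms, running through C3, S8, O6, C5 and C2. C3-S8 drops to a single bond, and C2-C5 is drawn as a double bond in the ring. C3 now holds four different substituents, so it is a stereocentre. No formal charge remains in the drawn product.

The path between the two ends can now be followed in numbers. Here the level is B3LYP-D3(BJ)/def2-SVP in the gas phase, energies are told in electronic energy and a barrier is measured from the complex of the two partners, save where something else is named. By bond order is meant the Wiberg bond order in the IAO basis.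

Where on the path does the transition state lie? The transition state lies at 32% of the stretch of the path in which the bonds change. There the atoms to look at are the pairs C3 and C2, and O6 and C5. The point at 32% of the stretch of the path in which the bonds change has an electronic energy at B3LYP-D3(BJ)/def2-SVP in the gas phase of 20.6 kcal/mol above the complex of the two partners, with 2.32 Å for C3-C2 (bond order 0.29), 2.11 Å for O6-C5 (0.30). How far has the step come, judged by bond order, at the transition state? At the transition state the two forming bonds stand, on average, at 29% of their change in bond order; under 40% counts as early and over 60% as late, so it is early; the per cent of the stretch measures something else, the place on the way. How high is the barrier? The calculation gives the step a barrier of 20.6 kcal/mol in electronic energy above the complex of the two partners at B3LYP-D3(BJ)/def2-SVP in the gas phase. Beside it stands a barrier of 27.1 kcal/mol in electronic energy above the complex of the two partners at ωB97M-V/def2-TZVP//B3LYP-D3(BJ)/def2-SVP in the gas phase.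

The path has a single stage. The bonds to look at then are again C3-C2 and O6-C5. The point at 99% of the stretch of the path in which the bonds change has an electronic energy at B3LYP-D3(BJ)/def2-SVP in the gas phase of 36.1 kcal/mol below the complex of the two partners, with 1.57 Å for C3-C2 (bond order 0.95), 1.40 Å for O6-C5 (1.00). The point at 99% of that stretch is not the path's end: its energy stands 16.8 kcal/mol above the minimum at the product end of the path. The calculation assigns the step a reaction energy of -52.9 kcal/mol in electronic energy between the minima at the two ends of the path at B3LYP-D3(BJ)/def2-SVP in the gas phase. A basis as small as def2-SVP describes oxidised sulfur poorly. With the geometries unchanged, a better level, ωB97M-V/def2-TZVP, gives this step a reaction energy of -45.1 kcal/mol.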